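Question: in `N=[C:6]=[CH2:8].O=[CH2:3]>>[H]/N=[CH:6]/[CH2:8][CH:3]=O`, with C6-H3 and C8-C3 to be made and C3-H3 to be broken, what barrier does each of two calculations give for this step, and what does that say for a next step of the same class?

What changes in this step is this: a carbon-carbon bond forms, a carbon-hydrogen bond forms, a carbon-hydrogen bond breaks and a carbon-carbon double bond becomes a single bond; the class of this step holds steps that start from two molecules, taken from a public data set and computed anew, that share one pattern of such changes with it. For the class it counts which bonds change and which of them share an atom, nothing else in the molecules; no member has more than 10 non-hydrogen atoms.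

The molecule `N=[C:6]=[CH2:8]` is ketenimine: C6 bears no hydrogen and stands between the nitrogen, which carries one hydrogen, and the methylene carbon C8, with a double bond to each. The molecule `O=[CH2:3]` is formaldehyde: its carbon C3 carries the oxygen by a double bond and two hydrogens, one of them H3. The hydrogen H3 passes from C3 to C6, and C8-C6 drops to a single bond. The new C8-C3 bond joins the methylene carbon to the carbonyl carbon. At the saddle point C6, C8, C3 and H3 form a ring of four atoms. In the product `[H]/N=[CH:6]/[CH2:8][CH:3]=O`, C6 is an imine carbon that bears the former H3, and C3 is an aldehyde carbon that bears C8 and one hydrogen.

Both barriers are electronic energies in the gas phase, counted from the separated molecules, on geometries from B3LYP-D3(BJ)/def2-SVP. Between B3LYP/def2-SVP and B3LYP-D3(BJ)/def2-SVP this step's barrier moves by -3.0 kcal/mol: from 44.6 kcal/mol to 41.6 kcal/mol. Over 86 steps of the class, computed alike, that change has a median of -5.7 kcal/mol; its middle eight tenths run from -7.4 kcal/mol to -4.2 kcal/mol: this step lies over the upper end of that span. Take the barrier at B3LYP/def2-SVP of a next step computed alike and add the median of its class; the barrier at B3LYP-D3(BJ)/def2-SVP should lie within 1.7 kcal/mol of that: the sum lay that near in eight of ten or more of the steps counted. Left as it stands, this step's 44.6 kcal/mol at B3LYP/def2-SVP lies 3.0 kcal/mol from its barrier at B3LYP-D3(BJ)/def2-SVP; with the median added the sum reads 38.9 kcal/mol and misses by 2.7 kcal/mol: outside the allowance. This step is itself among the 86 steps counted.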